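Look at the ring of atoms in which the bonds change, and draw it from this reaction: `CCOC(=O)C[N+:5]([B-:8](F)(F)[CH2:1][CH:3]=[CH2:9])=[CH2:2]>>CCOC(=O)C[N:5]([B:8](F)F)[CH2:2][CH2:9][CH:3]=[CH2:1]`. Walk round it with me: C1, C3, C9, C2, N5, B8, and back to C1. That makes a ring of six atoms. What has to happen in it? C9-C2 forms and C1-B8 breaks. In the same step C9-C3 drops to a single bond, C3-C1 rises to a double bond, and N5-C2 drops to a single bond. Both fluorines stay on B8, and you still find N5 and B8 bonded in the product as drawn.

What differs from member to member? Compare the other four reactants: `[CH2:9]=[CH:3][CH2:1][B-:8](F)(F)[N+:5](=[CH2:2])CCCC`, `[CH2:9]=[CH:3][CH2:1][B-:8](F)(F)[N+:5](=[CH2:2])CCOC`, `[CH2:9]=[CH:3][CH2:1][B-:8](F)(F)[N+:5](=[CH2:2])Cc1ccc(C#N)cc1` and `[CH2:9]=[CH:3][CH2:1][B-:8](F)(F)[N+:5](=[CH2:2])Cc1ccco1`. The ring atoms are the same each time. The change sits outside the ring, on the methylene carbon attached to N5. You can sort the groups on that carbon into two sets. The ethoxycarbonyl, propyl and methoxymethyl groups are open chains, while the 4-cyanophenyl and 2-furyl groups are rings. In every member, C2 takes up the new bond and C1 gives up its bond to boron.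

So how high is the climb to each saddle point? Unless something else is named, barriers are counted from the reactant at its lowest located minimum and given in electronic energy, in the gas phase, at ωB97M-V/def2-TZVP//B3LYP-D3(BJ)/def2-SVP. The members are compared by their boat transition states, and the chair ones are left out. Begin with two of the open chains: the barrier in electronic energy above the reactant at its lowest located minimum at ωB97M-V/def2-TZVP//B3LYP-D3(BJ)/def2-SVP in the gas phase for the ethoxycarbonyl member, 13.9 kcal/mol, is lower than that for the propyl member, 15.0 kcal/mol. Now put an open chain beside a ring: the barrier in electronic energy above the reactant at its lowest located minimum at ωB97M-V/def2-TZVP//B3LYP-D3(BJ)/def2-SVP in the gas phase for the methoxymethyl member, 16.0 kcal/mol, and that for the 4-cyanophenyl member, 15.8 kcal/mol, are about the same. What remains is a barrier of 14.4 kcal/mol in electronic energy above the reactant at its lowest located minimum at ωB97M-V/def2-TZVP//B3LYP-D3(BJ)/def2-SVP in the gas phase for the 2-furyl member. Over the five reactants, you have a range of 2.1 kcal/mol between the lowest and the highest value of the barrier in electronic energy above the reactant at its lowest located minimum at ωB97M-V/def2-TZVP//B3LYP-D3(BJ)/def2-SVP in the gas phase in the series.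

Which other quantity changes from member to member? Take the reaction energies. In rising order of the reaction energy in electronic energy between the reactant and the product, each at its lowest located minimum at ωB97M-V/def2-TZVP//B3LYP-D3(BJ)/def2-SVP in the gas phase: the ethoxycarbonyl member, -28.4 kcal/mol; the 2-furyl member, -25.7 kcal/mol, and the 4-cyanophenyl member, -25.4 kcal/mol, and the propyl member, -25.4 kcal/mol, and the methoxymethyl member, -25.1 kcal/mol, about the same.

Now turn to the bonds themselves. The bond orders are of Wiberg's kind, in the IAO basis, at B3LYP-D3(BJ)/def2-SVP. How far has C1-B8 come at the saddle point? Start with the two members you met at the beginning: C1-B8 has made 36% of its change in bond order at the transition state of the ethoxycarbonyl member, and C1-B8 has made 40% of its change in bond order at the transition state of the propyl member. For the two ring groups, C1-B8 has made 37% of its change in bond order at the transition state of the 2-furyl member, and C1-B8 has made 37% of its change in bond order at the transition state of the 4-cyanophenyl member. That leaves one open chain: C1-B8 has made 38% of its change in bond order at the transition state of the methoxymethyl member.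

What about the new bond in the propyl member? There, C9-C2 has made 43% of its change in bond order at the transition state of the propyl member. Set the two bonds of that member side by side, and at the transition state of the propyl member, C9-C2 and C1-B8 are about equally far along.

Where do the saddle points stand on the path? Take the ester group: the transition state of the ethoxycarbonyl member is early. Then take the propyl chain: the transition state of the propyl member is central.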